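What actually has to change at the atoms in this reaction: `c1cc(CNc2ccc(cc2)C[CH2:2])ccc1Cl.O(C)C([CH:8]=[CH2:4])=O>>[CH2:2]([CH2:4][CH:8]C(OC)=O)Cc1ccc(NCc2ccc(Cl)cc2)cc1`?

Start with the labels. One new bond has to be made: C2-C4 forms, joining the radical carbon C2 of the substrate to the methylene carbon C4 of the methyl acrylate. Nothing is cut outright, but C4-C8 becomes single. In the product, the radical centre is drawn on C8.

The change drawn is an attack of a carbon radical on an alkene with an acceptor group.

Now look at the neighbours of the reacting atoms. C2 is the outer carbon of a two-carbon chain on a benzene ring. That ring carries, para to the chain, a nitrogen linked through a methylene group to a second benzene ring bearing chlorine. C4 carries only hydrogens besides its bond to C8, and C8 carries the ester group.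

That leaves some open questions. How far apart are C2 and C4 at the saddle point? How much has C4-C8 stretched there? What is the barrier?

Begin with the lengths. The alkene shows C4-C8 of length 1.32 Å in the path's first minimum. The two atoms being joined show a C2-C4 separation of 2.34 Å at the saddle point, beside C4-C8 measuring 1.35 Å at the saddle point. The finished chain has C2-C4 measuring 1.55 Å at the product end of the path and C4-C8 measuring 1.48 Å in the path's last minimum.

Next come the energies, and here gas-phase electronic energy is meant, measured from the two partners' complex. The geometries and energies were taken from a neural network potential, OrbMol v2. The addition of C2 to C4 meets a 6.0 kcal/mol barrier. The barrier is counted from a single arrangement and conformer of the partners, and a lower one may exist.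

And what is the energy balance between the two sides? For this step the calculation finds a reaction energy that comes to -27.5 kcal/mol from start to end of the path. The potential aims to copy ωB97M-V in def2-TZVPD.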